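I have this nitrile ylide and this alkyne in front of me: which bonds change between them, and how high is the barrier?

Let us take it slowly, starting from the drawing: `[CH:3]#[N+:4][CH2-:6].COC(C[C:8]#[CH:7])OC>>COC(C[C:8]1=[CH:7][CH:3]=[N:4][CH2:6]1)OC`. As drawn, from left to right, this step is a 1,3-dipolar cycloaddition of a nitrile ylide to an alkyne.

Look at the ylide, the molecule with three heavy atoms. C3 carries one hydrogen and a triple bond to N4, and N4 has the formal positive charge. N4 is singly bonded to C6, a methylene end with the formal negative charge. The ylide therefore has two carbon ends, C3 and C6, with nitrogen between them, and each end bears only hydrogen beyond its bond to N4.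

Now the alkyne. Its triple bond joins C7 and C8. C7 is the terminal carbon and bears one hydrogen. C8 bears the side chain: a methylene group, then a carbon with two methoxy groups and one hydrogen. Neither methoxy oxygen is attached to a reacting atom. The two ends of the alkyne differ, one with hydrogen and one with a carbon chain, and the drawing pairs them in one way: C3 meets the hydrogen-bearing C7, and C6 meets the chain-bearing C8.

Two bonds form, C3-C7 and C6-C8. C7-C8 drops to a double bond, and so does C3-N4. No bond breaks, and the side chain stays as it was drawn.

What is new in the product is a five-membered ring of C3, N4, C6, C8 and C7, with no formal charge on any atom. The ring holds a carbon-carbon double bond and a carbon-nitrogen double bond. C3 and C7 each bear one hydrogen, C6 is a ring methylene, and C8 bears the side chain.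

Counted from the separated molecules: electronic energies, gas phase, geometries from B3LYP-D3(BJ)/def2-SVP throughout. 10.1 kcal/mol at M06-2X/def2-TZVP, 9.6 kcal/mol at ωB97M-V/def2-TZVP: this step's barrier moves by -0.5 kcal/mol between the two. Among the 50 steps of its class computed alike the median move is -0.3 kcal/mol; between -0.8 kcal/mol and +0.2 kcal/mol lie eight of ten: this step lies inside that span. Between M06-2X/def2-TZVP and ωB97M-V/def2-TZVP the class's median move is small, -0.3 kcal/mol: on a next step of this class computed alike it is the allowance that counts: 0.5 kcal/mol around the barrier at M06-2X/def2-TZVP with the median added, as in eight of ten or more of these steps. This step's own sum, 9.8 kcal/mol, misses its barrier at ωB97M-V/def2-TZVP by 0.2 kcal/mol: within the allowance; taken as it is, the barrier at M06-2X/def2-TZVP misses that at ωB97M-V/def2-TZVP by 0.5 kcal/mol; this step is itself among the 50 steps counted.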